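What stands around the reacting atoms in `C[C:1](=[CH2:7])[O:4][CH2:3]/[CH:2]=[CH:8]/c1cccc(F)c1`? C1 carries a methyl group, is bound to O4 and is joined by a double bond to the methylene end C7. O4 leads on to C3, a methylene group, and C3 is bound to C2. C2 is joined by a double bond to C8, and C8 bears the meta-fluorophenyl ring. The double bond between C2 and C8 is drawn trans. So the chain C7, C1, O4, C3, C2, C8 has a vinyl part and an allyl part linked through one oxygen atom, with the methyl group on the inner carbon of the one and the aryl ring on the outer carbon of the other.

Which bonds have to change? The reaction as drawn is `C[C:1](=[CH2:7])[O:4][CH2:3]/[CH:2]=[CH:8]/c1cccc(F)c1>>C[C:1]([CH2:7][C@@H:8](c1cccc(F)c1)[CH:2]=[CH2:3])=[O:4]`. C7-C8 forms and O4-C3 breaks. C1-O4 rises to a double bond, C3-C2 rises to a double bond, C7-C1 drops to a single bond and C2-C8 drops to a single bond. The oxygen end becomes the carbonyl group of a methyl ketone, C3 ends up as a terminal methylene, and C8 becomes a stereocentre that carries the aryl ring, the vinyl group and the chain to the ketone.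

Where does the fork lie? Both paths make and break the same bonds, and they go by the shape of the ring. At the transition state the six atoms C1, C7, C8, C2, C3 and O4 form a ring; on one path they lie roughly as in the boat form of cyclohexane, on the other as in its chair form. The boat path ends in `[CH2:3]=[CH:2][C@@H:8]([CH2:7][C:1](C)=[O:4])c1cccc(F)c1` and the chair path in `[CH2:3]=[CH:2][C@H:8]([CH2:7][C:1](C)=[O:4])c1cccc(F)c1`, two products that are mirror images; the hand drawn is arbitrary, since the reactant is achiral and each path gives both.

What should the shape of the ring do to the barrier? The forecaster reasoned that the chair was the natural arrangement for an open-chain rearrangement of this sort. It expected the partial bonds to be well aligned in the chair, with the substituents in pseudo-equatorial positions. The boat should suffer eclipsing along the partial bonds and should push the aryl group toward a flagpole-like place near the other end of the ring. The forecaster judged that one aryl group and one methyl group would keep the gap from being exaggerated. It expected that the chair path would have the lower barrier.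

What follows is electronic energy at ωB97M-V/def2-TZVP on geometries from B3LYP-D3(BJ)/def2-SVP in the gas phase, with each barrier counted from the reactant at its lowest located minimum, wherever nothing else is named. Now the two barriers. The blind forecast that the chair path would have the lower barrier holds: the barrier in electronic energy above the reactant at its lowest located minimum at ωB97M-V/def2-TZVP//B3LYP-D3(BJ)/def2-SVP in the gas phase on the chair path, 32.7 kcal/mol, is lower than that on the boat path, 35.7 kcal/mol. As for the size of the separation, the blind forecast of 4.0 kcal/mol for the gap by which the chair path would lie below the other, both barriers taken in electronic energy above the reactant at its lowest located minimum at ωB97M-V/def2-TZVP//B3LYP-D3(BJ)/def2-SVP in the gas phase, came out 1.0 kcal/mol too large, which counts as a hit.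

How do the two saddle points look? Bond orders are Wiberg bond orders in the IAO basis, at B3LYP-D3(BJ)/def2-SVP. Start with the boat path, whose saddle point shows 2.44 Å for C7-C8 and 2.01 Å for O4-C3 at the boat transition state. At the boat transition state, O4-C3 is further along than C7-C8. Turning to the chair path, its saddle point shows 2.36 Å for C7-C8 and 1.96 Å for O4-C3 at the chair transition state. At the chair transition state, C7-C8 is less advanced than O4-C3.

Now the two paths side by side. The chair path is favoured over the boat path, of the paths computed, and the barrier in electronic energy above the reactant at its lowest located minimum at ωB97M-V/def2-TZVP//B3LYP-D3(BJ)/def2-SVP in the gas phase of the chair path lies 3.0 kcal/mol below that of the boat path. For the method behind the geometries, the barrier in electronic energy above the reactant at its lowest located minimum at B3LYP-D3(BJ)/def2-SVP in the gas phase on the chair path, 27.5 kcal/mol, is lower than that on the boat path, 29.5 kcal/mol. At the end of both paths stand the two products, and the reaction energy in electronic energy between the reactant and the product, each at its lowest located minimum at ωB97M-V/def2-TZVP//B3LYP-D3(BJ)/def2-SVP in the gas phase on the boat path, -17.2 kcal/mol, and that on the chair path, -17.2 kcal/mol, are about the same.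

Where on the path do the two saddle points stand? The transition state is central in both paths. How far have the bonds come? The mean share of their change in bond order that the two forming and breaking bonds have made at the boat transition state, 45%, and that at the chair transition state, 44%, are about the same. What of the synchronicity? The synchronicity at the boat transition state, 0.62, is smaller than that at the chair transition state, 0.69.

Now the bonds themselves. C7-C8 at the boat transition state, 2.44 Å, is longer than that bond at the chair transition state, 2.36 Å, and O4-C3 at the boat transition state, 2.01 Å, is longer than that bond at the chair transition state, 1.96 Å.

Does the C7-C8 distance at the transition state go along with the barrier here?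

In this pair the lower barrier in electronic energy above the reactant at its lowest located minimum at ωB97M-V/def2-TZVP//B3LYP-D3(BJ)/def2-SVP in the gas phase goes with the shorter C7-C8 distance at the transition state.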